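`FC(F)[CH2:3][OH:1].CC(C)[N:7]=[C:9](C)C`

Look at the left side of the board. C3 carries the hydroxyl oxygen O1 and H3, and a difluoromethyl group sits right next to it. C9 carries two methyl groups, and N7, its partner in the double bond, carries an isopropyl group. Here is the step: `FC(F)[CH2:3][OH:1].CC(C)[N:7]=[C:9](C)C>>FC(F)[CH:3]=[O:1].CC(C)[NH:7][CH:9](C)C`

The step drawn here, read from left to right, is an uncatalysed transfer of two hydrogens from an alcohol to an imine.

What changes? You can read that off the drawing: H3-C9 and H1-N7 form, while H3-C3 and O1-H1 break. C3-O1 rises to a double bond and C9-N7 drops to a single bond.

What would you forecast from the structures alone? The forecaster pictured both hydrogens moving in one cyclic arrangement. The forecaster reasoned that the difluoromethyl group would make H3 less willing to leave. It reasoned that the methyl groups and the isopropyl group would make C9 a reluctant acceptor. The forecaster expected both effects to raise the barrier.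

And the balance of the step? The forecaster reasoned that the gain at the imine would roughly offset the cost at the alcohol. It thought the fluorines would tip the balance against the products. The step should therefore be mildly uphill.

Now for the calculation: unless something else is named, an energy here is an electronic energy at ωB97M-V/def2-TZVP on geometries from B3LYP-D3(BJ)/def2-SVP in the gas phase and a barrier is counted from the separated molecules.

How high is the saddle point? The calculation gives a 25.0 kcal/mol barrier above the separated molecules, in electronic energy at ωB97M-V/def2-TZVP//B3LYP-D3(BJ)/def2-SVP in the gas phase.

The blind forecast of 38.0 kcal/mol for the barrier in electronic energy above the separated molecules at ωB97M-V/def2-TZVP//B3LYP-D3(BJ)/def2-SVP in the gas phase lies 13.0 kcal/mol over the calculated value.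

That is the bare figure, so let us walk through the other kinds of energy, one at a time.

Going from electronic energy to electronic energy with zero-point energy at B3LYP-D3(BJ)/def2-SVP in the gas phase moves the barrier, counted from the separated molecules, by 0.5 kcal/mol: the two values count as about the same.

What is the enthalpy of activation? It is the heat taken up at constant pressure on the way to the saddle point. Here you have a 23.7 kcal/mol barrier above the separated molecules, in enthalpy at ωB97M-V/def2-TZVP//B3LYP-D3(BJ)/def2-SVP in the gas phase.

And free energy? The calculation arrives at a 39.2 kcal/mol barrier above the separated molecules, in free energy (harmonic, 1 atm) at ωB97M-V/def2-TZVP//B3LYP-D3(BJ)/def2-SVP in the gas phase. Swap the treatment of the low modes and you have a 39.0 kcal/mol barrier above the separated molecules, in free energy (low modes after Grimme, 1 atm) at ωB97M-V/def2-TZVP//B3LYP-D3(BJ)/def2-SVP in the gas phase. Change the standard state of the harmonic value and you have a 37.4 kcal/mol barrier above the separated molecules, in free energy (harmonic, 1 M) at ωB97M-V/def2-TZVP//B3LYP-D3(BJ)/def2-SVP in the gas phase. Make both changes and the entry is a 37.1 kcal/mol barrier above the separated molecules, in free energy (low modes after Grimme, 1 M) at ωB97M-V/def2-TZVP//B3LYP-D3(BJ)/def2-SVP in the gas phase.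

Where does the step lead? The path carries a reaction energy of 14.5 kcal/mol between the minima at the two ends of the path, in electronic energy at ωB97M-V/def2-TZVP//B3LYP-D3(BJ)/def2-SVP in the gas phase. You also meet a reaction energy of 15.5 kcal/mol between the minima at the two ends of the path, in electronic energy at B3LYP-D3(BJ)/def2-SVP in the gas phase. Then comes a reaction energy of 5.2 kcal/mol between the separate, relaxed molecules of the two sides, in electronic energy at ωB97M-V/def2-TZVP//B3LYP-D3(BJ)/def2-SVP in the gas phase.

The blind forecast of 5.0 kcal/mol for the reaction energy in electronic energy between the separate, relaxed molecules of the two sides at ωB97M-V/def2-TZVP//B3LYP-D3(BJ)/def2-SVP in the gas phase lies 0.2 kcal/mol under the calculated value and counts as a hit.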